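I start at the bond between the rings, in this drawing: `COc1[c:3]([F:2])[c:9](-[c:6]2[c:11](nc(Cl)[n:8]2-[c:7]2[cH:10]cc(cc2)Cl)[Cl:5])[c:4]([F:1])cc1`. Around C9-C6, C11 bears a chlorine, N8 bears an aryl ring, C4 bears a fluorine and C3 bears a fluorine. I read on outward. C9 belongs to a benzene ring with a methoxy group on the carbon beside C3, and C6 belongs to an imidazole ring with a further chlorine between its two nitrogens. The aryl ring on N8 is a phenyl ring with a chlorine opposite C7. No bond forms or breaks: this is the passage of two linked aromatic rings through a common plane. I picture the benzene ring sweeping through the plane of the imidazole ring, each edge of one ring brushing an edge of the other. Both energies and geometries were obtained with the neural network potential OrbMol v2. Now I ask what the drawing leaves open. How flat does the pair get at the saddle point? Which atoms face each other there? How tight do the contacts get? Does the aryl ring on N8 stay still while the rings pass? What does the passage cost, and do the two ends differ?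

I take the shape first, at the three points. The twist about C9-C6 reads 6° at the transition state, against about 60° before the turn and about 65° after the turn. The torsion angle C4-C9-C6-C11 measures 179° at the transition state. That torsion gives me the pairing of the edges. At the saddle point C4 faces N8 and C3 faces C11. I look at each side in turn. At the transition state, where C4 meets N8, F1···C7 is down to 2.46 Å. Where C3 passes C11, F2···Cl5 closes to 2.64 Å in the transition state. Next I check the ring frame and the bond itself. The angle C4-C9-C6 reads 126° at the saddle point, against 122° before the turn and 122° after the turn. C9-C6 comes to 1.49 Å in the transition state, against 1.47 Å before the turn and 1.47 Å after the turn. I go back to my question about the third ring. A turn about N8-C7 comes with the motion.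

The potential approximates ωB97M-V in def2-TZVPD. I turn to the energies. Counting starts at the starting minimum, in gas-phase electronic energy, save where noted. The path crosses a saddle point 22.6 kcal/mol above the start in electronic energy and carries a barrier of 23.2 kcal/mol in free energy at 298 K, low modes after Grimme. The path was traced from a single initial conformer. Now I compare the two ends. The end minus the start is 0.0 kcal/mol in electronic energy, too little to call one the lower. In free energy at 298 K the end lies at -0.1 kcal/mol against the start. That ends the walk along this path. A second flat form, C4 beside C11, was left out.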